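`CC(C)(C)C[CH:8]=[O+:2][BH3-:4]`

H4-C8 forms and B4-H4 breaks in this reaction as drawn: `CC(C)(C)C[CH:8]=[O+:2][BH3-:4]>>CC(C)(C)C[CH2:8][O:2][BH2:4]`. As drawn, from left to right, this step is a hydride shift from boron to carbon in the Lewis adduct of a borane and a carbonyl compound. The left side is one molecule, an aldehyde bound through its oxygen, O2, to the boron of a borane, B4. The drawing puts a formal positive charge on O2 and a formal negative charge on B4. C8 is the aldehyde carbon, with a single hydrogen and a chain that ends in a tert-butyl group. B4 carries three hydrogens, and H4 is one of them. The right side is again one molecule, an alkoxyborane, and its drawing has no formal charges. H4-C8 is the new bond, and C8 is a methylene carbon on this side. B4-H4 is lost, and B4 has two hydrogens left. C8-O2 drops to a single bond. Everything here is at B3LYP-D3(BJ)/def2-SVP in the gas phase, the geometries and harmonic frequencies too; a reaction energy here is the product side's energy less the reactant side's, taken between the reactant and the product, each at its lowest located minimum; throughout this class one molecule becomes another; free energies are for ideal gases at 298.15 K, each species at 1 atm. In electronic energy the reaction energy is -36.0 kcal/mol, in free energy -33.4 kcal/mol: this step's correction comes to +2.6 kcal/mol. By itself the entropy term is +0.3 kcal/mol: no molecule is gained or lost, so little free motion is traded for vibration or back; beside the entropy term stands +2.3 kcal/mol of zero-point energy and thermal enthalpy. Over 14,077 computed steps of every class in which one molecule becomes another (up to 26 non-hydrogen atoms), the corrections have their median at 0.0 kcal/mol; -1.7 kcal/mol to +2.8 kcal/mol holds four in five; without a class to go by, the estimate is the electronic reaction energy itself, give or take 2.8 kcal/mol. Among 253 counted steps of this class the median correction is +2.8 kcal/mol; +1.7 kcal/mol to +3.7 kcal/mol holds four in five; this step's own correction lies inside that range. With the class known, add 2.8 kcal/mol to a further step's electronic reaction energy to get the one in free energy, with a margin of 1.1 kcal/mol (how far that range reaches from its median); it is the correction's spread that the margin measures: how accurate the reaction energy is at this level is another matter. Here the rule by the count of molecules leaves -36.0 kcal/mol as it stands, and the calculation gives -33.4 kcal/mol: a gap of 2.6 kcal/mol, inside that rule's margin of 2.8 kcal/mol. Worked with the class's median, -36.0 kcal/mol plus 2.8 kcal/mol comes to -33.2 kcal/mol, 0.2 kcal/mol from the computed -33.4 kcal/mol, inside the class's margin of 1.1 kcal/mol; the nearer estimate is the class's.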